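How close did a forecast made from the structures alone come to the calculated transition state of this step?

Let us start with what the forecaster had in front of it. It could see the two molecules, the product and the list of bonds that change. It could see no number from the calculation: no energy, no length, no bond order. You can look at the same drawing: `CC(C)C=[C:6]=[O:8].O=[C:1]=[CH:7]C(F)(F)F>>CC(C)/C=[C:6]1\[O:8][C:1](=O)[C@H:7]1C(F)(F)F`. As drawn, from left to right, this step is a [2+2] cycloaddition of two ketenes to a 4-alkylidene beta-lactone (the diketene type). Partner A is `CC(C)C=[C:6]=[O:8]`, which bears C6 and O8, and partner B is `O=[C:1]=[CH:7]C(F)(F)F`, which bears C1 and C7. Two bonds form, C7-C6 and C1-O8, and the product carries a ring made of C6, O8, C1 and C7, with the trifluoromethyl group on C7.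

Now walk through the forecaster's thinking. It reasoned that C7 would be the nucleophilic site of partner B and C1 its electrophilic site. It reasoned that C6 would be the electrophilic site of partner A and O8 its nucleophilic site. The forecaster expected the new carbon-carbon bond to lead because the alpha carbon of a ketene should be the much better nucleophile. It expected the ring to close through the oxygen in the same step. It expected C7-C6 to be well along at the transition state and C1-O8 to be considerably longer. The forecaster expected the trifluoromethyl group to weaken the nucleophile at C7 and raise the barrier. It expected that group to make C1 more electrophilic and to help the oxygen attack. The forecaster judged that these effects would pull in opposite directions. It guessed a barrier from that balance. It expected a central transition state because one bond would be advanced and the other would have barely begun.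

Now we can go to the calculation, one item at a time. The saddle point itself has a single imaginary frequency of 488i cm-1. Along the carbon-carbon contact, the optimised structure has a C7-C6 distance of 1.81 Å at the transition state. The forecast of 2.02 Å for C7-C6 is 0.21 Å longer than the calculated value. For the carbon-oxygen contact, the same structure has a C1-O8 distance of 2.29 Å. The forecast of 2.45 Å for C1-O8 is 0.16 Å longer than the calculated value. For comparison, the path ends with a C7-C6 distance of 1.51 Å at the product end of the path and a C1-O8 distance of 1.38 Å.

Lengths alone leave open how far each bond has come, and for that we need one definition: charges are IAO charges and bond orders are Wiberg bond orders in the IAO basis, at B3LYP-D3(BJ)/def2-SVP. In those terms the saddle point has C7-C6 with a bond order of 0.54 at the transition state and C1-O8 with a bond order of 0.17. C7-C6 stands at 55% of its change in bond order, and C1-O8 stands at 16% of its change in bond order. The two forming bonds have made 36% of their change in bond order on average. The blind forecast that the transition state would be central does not hold: this is an early transition state. On the course of the path, along the path the bonds change in one stage. Along the path C7-C6 changes before C1-O8.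

That leaves the energies. Energies are given in electronic energy at ωB97M-V/def2-TZVP//B3LYP-D3(BJ)/def2-SVP in the gas phase, unless something else is named, and a barrier is counted from the complex of the two partners. On the cost of reaching the saddle point, the 21.0 kcal/mol of electronic energy to distort partner A, the 10.6 kcal/mol of electronic energy to distort partner B and the electronic interaction energy of -7.4 kcal/mol between them add up to the barrier of 24.2 kcal/mol in electronic energy above the separated molecules at B3LYP-D3(BJ)/def2-SVP in the gas phase. The step as a whole comes to a -24.9 kcal/mol reaction energy in electronic energy between the minima at the two ends of the path at ωB97M-V/def2-TZVP//B3LYP-D3(BJ)/def2-SVP in the gas phase. Finally, for the height of the saddle point, the calculation gives a 30.0 kcal/mol barrier in electronic energy above the complex of the two partners at ωB97M-V/def2-TZVP//B3LYP-D3(BJ)/def2-SVP in the gas phase. The blind forecast of 26.0 kcal/mol for the barrier in electronic energy above the complex of the two partners at ωB97M-V/def2-TZVP//B3LYP-D3(BJ)/def2-SVP in the gas phase lies 4.0 kcal/mol under the calculated value.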